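Before any barrier can be trusted, the step itself has to be on the table: `C[CH2:9][OH:7].COC[C:4](c1ccccc1Cl)=[O:2]>>C[CH:9]=[O:7].COC[C@@H:4](c1ccccc1Cl)[OH:2]`. C9 carries a methyl group, O7 and H9, and O7 carries H7. C4 is a carbonyl carbon, double-bonded to O2, with a methoxymethyl group on one side and a benzene ring on the other; the chlorine stands on the ring carbon next to the one joined to C4.

As drawn, from left to right, this step is an uncatalysed transfer of two hydrogens from an alcohol to a carbonyl group.

What has to change? H9 moves from C9 to C4, and H7 moves from O7 to O2. Two bonds form, H9-C4 and H7-O2, and two break, H9-C9 and O7-H7. C9-O7 rises to a double bond, and C4-O2 drops to a single bond. How high is the saddle point on this path? And which kind of energy, counted from which zero, is meant by that height?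

A height needs a convention first: the level is ωB97M-V/def2-TZVP//B3LYP-D3(BJ)/def2-SVP in the gas phase, the energies are given in electronic energy and a barrier is counted from the separated molecules, unless something else is named. On that footing the step faces a barrier of 26.2 kcal/mol at ωB97M-V/def2-TZVP//B3LYP-D3(BJ)/def2-SVP in the gas phase, in electronic energy, above the separated molecules. What remains once zero-point motion is included? The calculation arrives at a barrier of 23.2 kcal/mol at ωB97M-V/def2-TZVP//B3LYP-D3(BJ)/def2-SVP in the gas phase, in electronic energy with zero-point energy, above the separated molecules. And with thermal terms? Here the saddle point stands at a barrier of 22.5 kcal/mol at ωB97M-V/def2-TZVP//B3LYP-D3(BJ)/def2-SVP in the gas phase, in enthalpy, above the separated molecules.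

The free energy of activation is the difference in Gibbs free energy between the transition state and its starting point at a given temperature and pressure. What value does it take here? With the harmonic treatment, the step needs a barrier of 35.4 kcal/mol at ωB97M-V/def2-TZVP//B3LYP-D3(BJ)/def2-SVP in the gas phase, in free energy (harmonic, 1 atm), above the separated molecules. Does the treatment of the low modes matter? Handling them after Grimme leads to a barrier of 36.3 kcal/mol at ωB97M-V/def2-TZVP//B3LYP-D3(BJ)/def2-SVP in the gas phase, in free energy (low modes after Grimme, 1 atm), above the separated molecules. And the standard state? Its change brings a barrier of 33.5 kcal/mol at ωB97M-V/def2-TZVP//B3LYP-D3(BJ)/def2-SVP in the gas phase, in free energy (harmonic, 1 M), above the separated molecules, and with the Grimme treatment a barrier of 34.4 kcal/mol at ωB97M-V/def2-TZVP//B3LYP-D3(BJ)/def2-SVP in the gas phase, in free energy (low modes after Grimme, 1 M), above the separated molecules.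

These values count from the separated molecules. Does the count have to start there? The two partners can also begin as a complex, and from there the calculation reports a barrier of 31.9 kcal/mol at ωB97M-V/def2-TZVP//B3LYP-D3(BJ)/def2-SVP in the gas phase, in electronic energy, above the complex of the two partners. The free-energy count from that complex comes to a barrier of 29.2 kcal/mol at ωB97M-V/def2-TZVP//B3LYP-D3(BJ)/def2-SVP in the gas phase, in free energy (harmonic, 1 atm), above the complex of the two partners. How wide is the gap between the two zeros at the level of the geometries? Counted from the complex of the two partners the barrier in electronic energy at B3LYP-D3(BJ)/def2-SVP in the gas phase is 10.1 kcal/mol higher than counted from the separated molecules. The depth of the complex is no sharp number here: in a double-zeta basis close partners borrow each other's basis functions, and that lowers both the complex and the transition state by a few kcal/mol against the separated molecules.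

Where does the step lead? The step has a reaction energy of -4.3 kcal/mol at ωB97M-V/def2-TZVP//B3LYP-D3(BJ)/def2-SVP in the gas phase, in electronic energy, between the minima at the two ends of the path. The same path has a reaction energy of -3.1 kcal/mol at B3LYP-D3(BJ)/def2-SVP in the gas phase, in electronic energy, between the minima at the two ends of the path.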